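Start with what the drawings show. In `[O:4]=[C:8]=[CH:5][C:6](=[O:9])C1CCCC1` and `[O:4]=[C:8]=[CH:5][C:6](=[O:9])c1ccccc1Cl` the chain runs from O9 on C6 through C5 to C8, which bears O4. The partner in both reactions is the alkyne `C[C:10]#[C:7]C`, with a methyl group on each of C7 and C10. Two bonds form, O9-C10 and C8-C7. One thing differs: the group on C6, cyclopentyl in one reaction and 2-chlorophenyl in the other. C6 itself takes up neither new bond, but it stands next to O9, and C5 stands between it and C8.

What might a group in that position do to the barrier? The forecaster reasoned that the barrier should respond mainly to how electron poor the unit from O9 to C8 is. The forecaster expected the cyclopentyl group to release electrons mildly and to offer no conjugation at C6. The forecaster reasoned that the 2-chlorophenyl ring would still conjugate with the carbonyl at C6, and that its chlorine would withdraw electrons from the unit. The forecaster thought that the twist forced by the ortho chlorine would blunt this conjugation. The forecaster concluded that the 2-chlorophenyl member should have the lower barrier, and it guessed the size of the gap.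

The level is ωB97M-V/def2-TZVP//B3LYP-D3(BJ)/def2-SVP in the gas phase and the energies are given in electronic energy, unless something else is named; a barrier is counted from the complex of the two partners. On the direction, the blind forecast that the 2-chlorophenyl member would have the lower barrier holds: the barrier in electronic energy above the complex of the two partners at ωB97M-V/def2-TZVP//B3LYP-D3(BJ)/def2-SVP in the gas phase for the cyclopentyl member, 27.2 kcal/mol, is higher than that for the 2-chlorophenyl member, 25.1 kcal/mol. The blind forecast of 1.5 kcal/mol for the gap by which the 2-chlorophenyl member would lie below the other, both barriers taken in electronic energy above the complex of the two partners at ωB97M-V/def2-TZVP//B3LYP-D3(BJ)/def2-SVP in the gas phase, came out 0.6 kcal/mol too small, which counts as a hit. In the calculation, the barrier in electronic energy above the complex of the two partners at ωB97M-V/def2-TZVP//B3LYP-D3(BJ)/def2-SVP in the gas phase of the 2-chlorophenyl member lies 2.1 kcal/mol below that of the cyclopentyl member.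

Does that number depend on the method? With the method used for the geometries, the cyclopentyl member shows a 20.6 kcal/mol barrier in electronic energy above the complex of the two partners at B3LYP-D3(BJ)/def2-SVP in the gas phase for the cyclopentyl member. The 2-chlorophenyl member shows a 20.6 kcal/mol barrier in electronic energy above the complex of the two partners at B3LYP-D3(BJ)/def2-SVP in the gas phase for the 2-chlorophenyl member.

What do the two saddle points look like? Bond orders are Wiberg bond orders in the IAO basis, at B3LYP-D3(BJ)/def2-SVP. The varied group stands on C6, next to O9. The bond to ask about is O9-C10, then C8-C7. The optimised structure of the cyclopentyl member has lengths of 2.36 Å for O9-C10 and 1.92 Å for C8-C7 at the transition state of the cyclopentyl member. Its 2-chlorophenyl counterpart has lengths of 2.39 Å for O9-C10 and 1.86 Å for C8-C7 at the transition state of the 2-chlorophenyl member. Set directly side by side, the two members are about the same in the O9-C10 distance, the share of its change in bond order that O9-C10 has made and the share of its change in bond order that C8-C7 has made, all at the transition state. The remaining distance needs its own look: C8-C7 at the transition state of the 2-chlorophenyl member, 1.86 Å, is shorter than that bond at the transition state of the cyclopentyl member, 1.92 Å.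

Which bond has come further in each member? At the transition state of the cyclopentyl member, C8-C7 is further along than O9-C10, and at the transition state of the 2-chlorophenyl member, C8-C7 is further along than O9-C10. And where on the path do these structures stand? The transition state is early in both members.

Where does the step end? The reaction energy in electronic energy between the minima at the two ends of the path at ωB97M-V/def2-TZVP//B3LYP-D3(BJ)/def2-SVP in the gas phase for the cyclopentyl member, -50.7 kcal/mol, and that for the 2-chlorophenyl member, -51.0 kcal/mol, are about the same.

Does the barrier go along with the C8-C7 distance at the transition state?

In this pair the lower barrier in electronic energy above the complex of the two partners at ωB97M-V/def2-TZVP//B3LYP-D3(BJ)/def2-SVP in the gas phase goes with the shorter C8-C7 distance at the transition state.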